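`[CH:5]#[CH:7].Clc1cccc(O[BH:4]Oc2cccc(Cl)c2)c1>>Clc1cccc(O[B:4](Oc2cccc(Cl)c2)[CH:5]=[CH2:7])c1`

`[CH:5]#[CH:7].C1CC1O[BH:4]OC1CC1>>C1CC1O[B:4](OC1CC1)[CH:5]=[CH2:7]`

The two reactions drawn here belong to one class: read from left to right, each is a hydroboration of an alkyne by a free monomeric borane, boron and hydrogen adding to one side over four centres.

The single change between the two structures is the group on oxygen: the 3-chlorophenyl member has a 3-chlorophenyl group on each of the two oxygen atoms of the borane, and the cyclopropyl member has a cyclopropyl group on each. A 3-chlorophenyl group is a six-membered benzene ring with a chlorine atom meta to the ring carbon that bears oxygen. A cyclopropyl group is a three-membered ring of carbon atoms, joined to oxygen through one ring carbon. In both boranes, the boron atom B4 carries three substituents: the two oxygen atoms and the hydrogen atom H4. The partner in both reactions is ethyne, whose carbon atoms C5 and C7 are joined by a triple bond and each bear one hydrogen atom. The reacting atoms are the same in both members. C5-B4 forms, C7-H4 forms and B4-H4 breaks, so H4 ends on C7 and C5 ends on boron. C5-C7 is a triple bond in ethyne and a double bond in the product. Each changed group is bonded to an oxygen atom, and that oxygen is bonded to B4: the oxygen stands next to a reacting atom, the group one atom beyond it, and neither gains or loses a bond as drawn. Each product has an ethenyl group on B4, attached through C5, with C7 as its methylene end, and B4 keeps both oxygen atoms with their groups.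

For either member a barrier is the height above the separated molecules; the barriers are given in electronic energy, all of them at B3LYP-D3(BJ)/def2-SVP; one set of geometries, from the gas phase, serves both media; two barriers that lie 1.0 kcal/mol or less apart count as too close to call.

In the gas phase the calculation gives 21.1 kcal/mol for the 3-chlorophenyl member and 29.6 kcal/mol for the cyclopropyl member; the 3-chlorophenyl member's is the lower by 8.5 kcal/mol.

In a conductor-like polarizable continuum model of toluene, the 3-chlorophenyl member has a barrier of 20.3 kcal/mol and the cyclopropyl member one of 28.8 kcal/mol; the gap is 8.5 kcal/mol, and the lower barrier is the 3-chlorophenyl member's.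

The 3-chlorophenyl member's barrier moves by -0.8 kcal/mol from the gas phase to the conductor-like model of toluene, the cyclopropyl member's by -0.8 kcal/mol; the gap, the cyclopropyl member's barrier less the 3-chlorophenyl member's, stays at +8.5 kcal/mol: unchanged to the tenth.

Across 37 counted pairs of 43 reactions in this class, a barrier's move has a median size of 0.6 kcal/mol, a gap's move one of 0.2 kcal/mol, and eight of ten gaps move by no more than 0.6 kcal/mol; where the gap is called in the gas phase, in 30 pairs, the order holds in the conductor-like model of toluene in 30, turns in none and is too close to call in none; the count takes in this pair too.

When a further pair of the class is taken up, the gap in the gas phase stands for the gap in the conductor-like model of toluene, give or take 0.6 kcal/mol in eight cases of ten; against a gap's 0.2 kcal/mol, a barrier's own median move is 0.6 kcal/mol: twice as much or more; how true the continuum model is lies outside these numbers.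

This pair's own move of the gap, 0.0 kcal/mol, lies within the 0.6 kcal/mol that covers eight cases of ten; the pair's order holds: the 3-chlorophenyl member has the lower barrier in the gas phase and in the conductor-like model of toluene.

How often such an estimate holds was counted on some computed cases of the class; for further cases it may hold less often.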